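`CC(C)/[C:6](C)=[S+:8]/[O-:3].C[C:1]#[C:4]Br`

On C6 of the sulfine stand a methyl group and an isopropyl group. C6 is drawn with a double bond to S8, which carries a formal positive charge and is joined to O3, which carries a formal negative charge. In the alkyne, C1 carries a methyl group and C4 a bromine atom, and a triple bond joins these two carbons. The step as drawn is `CC(C)/[C:6](C)=[S+:8]/[O-:3].C[C:1]#[C:4]Br>>CC(C)[C@:6]1(C)[S:8][O:3][C:1](C)=[C:4]1Br`.

The step drawn here, read from left to right, is a 1,3-dipolar cycloaddition of a sulfine (a thiocarbonyl oxide) to an alkyne.

Which atoms of the two molecules meet? The ends of the three-atom unit of the sulfine are C6 and O3, with S8 in the middle. C6 meets C4, the alkyne carbon that carries bromine, and O3 meets C1, the alkyne carbon that carries the methyl group. Two bonds form: C6-C4 and O3-C1.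

What becomes of the multiple bonds already present? C6-S8 drops to a single bond. C4-C1, drawn triple in the alkyne, is drawn double in the product.

What shape do the reacting atoms take on the way? At the saddle point C6, S8, O3, C1 and C4 form a ring of five atoms.

What is new in the product? The product is a neutral five-membered ring, and the formal charges of the sulfine are gone from it. Its double bond lies between C1 and C4, which still bear the methyl group and the bromine atom. C6, with its methyl and isopropyl groups, is now a drawn stereocentre.

On geometries from B3LYP-D3(BJ)/def2-SVP throughout: electronic energies in the gas phase, with barriers from the separated molecules.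

At B3LYP/def2-SVP this step's barrier is 23.9 kcal/mol, at B3LYP-D3(BJ)/def2-SVP 12.9 kcal/mol: a move by -11.0 kcal/mol. Over 511 steps of the class, computed alike, that change has a median of -8.9 kcal/mol; its middle eight tenths run from -10.6 kcal/mol to -6.8 kcal/mol: this step lies under the lower end of that span. For a next step of this class computed alike: add the class's median to the barrier at B3LYP/def2-SVP and allow for 2.1 kcal/mol: so near the sum came to the barrier at B3LYP-D3(BJ)/def2-SVP in eight of ten or more of these steps. Tried on this step: 15.0 kcal/mol expected, 12.9 kcal/mol found at B3LYP-D3(BJ)/def2-SVP: off by 2.1 kcal/mol, inside the allowance. A basis as small as def2-SVP describes oxidised sulfur poorly. B3LYP-D3(BJ)/def2-SVP puts this step's barrier too low: on the same geometries ωB97M-V/def2-TZVP gives 23.0 kcal/mol.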